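The bonds that change can be read off the drawing `[H]/N=[CH:5]\C.N/[CH:1]=[N:2]\O>>[H]/N=[C:5](\C)[C@H:1](N)[NH:2]O`: C5-C1 forms, H5-N2 forms, C5-H5 breaks, and C1-N2 drops to a single bond. One molecule is an imine of acetaldehyde bearing a methyl group; its partner is an amidoxime with an amino group on carbon and a hydroxyl group on nitrogen. The reacting atoms close a ring of four atoms at the transition state. For the starting point of the imine and the amidoxime, the reactant end of the path is one complex in which the two partners lie side by side.

The Wiberg bond orders (IAO basis, at B3LYP-D3(BJ)/def2-SVP) of the bonds that change, each at the reactant end of the path, at the transition state and at the product end: C5-C1 0.00, 0.14, 0.94; H5-N2 0.02, 0.81, 0.91; C5-H5 0.90, 0.05, 0.00; C1-N2 1.73, 1.31, 0.98.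

The hydrogen that travels sits on the imine carbon in the drawing, and the carbon-carbon bond is the link that joins the two molecules; among the bonds that form or break the one furthest along at the transition state is C5-H5, which breaks, at 95% of its change in bond order; the one least far along is C5-C1, which forms, at 15%.

In e, and once more in the order reactant end of the path, transition state, product end, the named atoms bear these IAO charges, at B3LYP-D3(BJ)/def2-SVP: C5 0.06, -0.26, 0.15; H5 0.15, 0.30, 0.25; N2 -0.22, -0.14, -0.23; C1 0.09, 0.16, 0.09.

C5 is the imine carbon, with the methyl group on one side and the imine nitrogen on the other. By the computed charges, C5 is more negative at the transition state than at either end of the path: by 0.32 e than at the reactant end, by 0.41 e than at the product end. H5 is the hydrogen drawn on that carbon in the imine and on the hydroxyl-bearing nitrogen in the adduct. The calculation finds that among the named atoms H5 has become more positive by 0.15 e on the way to the transition state, more than any other. Summed without regard to sign, the charge on the named atoms is larger at the transition state than at either end of the path.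

Reactant end of the path, transition state, product end: in that order, the sum of the Wiberg orders of the changing bonds that end at one atom: C5 (C5-C1 and C5-H5): 0.90, 0.19, 0.94, the transition state's the lowest of the three; H5 (H5-N2 and C5-H5): 0.92, 0.86, 0.91, all three within 0.10 of each other. Of every 100 named atoms, in the steps computed for this set as this one was, that have two or more changing bonds and are more negative at the transition state than at either end of the path, the sum of these bonds' orders is lowest at the transition state, by 0.10 or more against both ends, in 95, neither lowest nor highest by that much in 5, and highest in 0; C5 is one of the 95 with the lowest sum at the transition state.

For the addition of the imine carbon and its hydrogen across the carbon-nitrogen double bond of the amidoxime, the computed result is a 65.3 kcal/mol barrier in electronic energy above the separated molecules at ωB97M-V/def2-TZVP//B3LYP-D3(BJ)/def2-SVP in the gas phase.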